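`CC(C)[C:9](C)(C)[C:8](=O)[N:2]=[N+:5]=[N-:1]>>CC(C)[C:9](C)(C)[N:2]=[C:8]=O.[N:5]#[N:1]`

`C[C:9](C)(C(=O)C(F)(F)F)[C:8](=O)[N:2]=[N+:5]=[N-:1]>>C[C:9](C)(C(=O)C(F)(F)F)[N:2]=[C:8]=O.[N:5]#[N:1]`

One class holds both reactions shown: taken from left to right as drawn, either one is a Curtius rearrangement.

Both reactions have one molecule on the left-hand side and two on the right-hand side. On the left-hand side of the isopropyl member and of the trifluoroacetyl member stands an acyl azide: C9 carries the carbonyl carbon C8, and C8 carries the azide chain of N2, N5 and N1. On the right-hand side stand an isocyanate, in which C8 keeps its oxygen, and a molecule of dinitrogen made up of N5 and N1. The same bonds differ between the two sides in both members. C9-N2 is new on the right-hand side, whereas C9-C8 and N2-N5 are gone. C8-N2, drawn single on the left-hand side, is a double bond on the right-hand side, and N5-N1, drawn double on the left-hand side, is a triple bond on the right-hand side. One group is changed: C9 bears an isopropyl group in the isopropyl member and a trifluoroacetyl group in the trifluoroacetyl member. On each side of each reaction, that group sits on C9 itself, an atom whose bonds change. Across C9, its neighbour is C8 on the left-hand side and N2 on the right-hand side. In the trifluoroacetyl group, the carbonyl carbon is the atom bonded to C9, and the three fluorine atoms stand further off, on the carbon beyond it.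

Reactants and products keep the structures optimised at B3LYP-D3(BJ)/def2-SVP, at whichever level their energy is computed; gas phase and electronic energy are common to the four reaction energies; a difference of 1.0 kcal/mol or less is too close to call; above that, the lower reaction energy is the more negative or less positive one; for both members the reaction energy is taken between the separate, relaxed molecules of the two sides, right-hand side less left-hand side.

At M06-2X/def2-TZVP, -54.7 kcal/mol is computed as the reaction energy of the isopropyl member, -53.2 kcal/mol as that of the trifluoroacetyl member; the difference comes to 1.5 kcal/mol, and the lower value belongs to the isopropyl member.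

Taken at ωB97M-V/def2-TZVP, the reaction energy is -55.2 kcal/mol in the isopropyl member's case and -53.8 kcal/mol in the trifluoroacetyl member's; the two differ by 1.4 kcal/mol, with the isopropyl member the lower.

The difference, the trifluoroacetyl member's reaction energy less the isopropyl member's, is itself a reaction energy: that of a formal exchange, the trifluoroacetyl member's reaction run forwards and the isopropyl member's run backwards.

From M06-2X/def2-TZVP to ωB97M-V/def2-TZVP, -0.5 kcal/mol is the shift of the isopropyl member's reaction energy and -0.6 kcal/mol that of the trifluoroacetyl member's; the difference reads +1.5 kcal/mol at M06-2X/def2-TZVP and +1.4 kcal/mol at ωB97M-V/def2-TZVP and so changes by 0.1 kcal/mol.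

For this class the count runs over 297 pairs, which draw on 203 reactions: a reaction energy shifts by 0.2 kcal/mol in the median, a difference by 0.1 kcal/mol (sizes only); eight in ten differences change by 0.3 kcal/mol at most; a lower member is named at M06-2X/def2-TZVP in 143 pairs; at ωB97M-V/def2-TZVP that member stays lower in 138, gives way in none, and the call is too close in 5; that count includes this pair.

If a further pair from the class is to be judged, the difference at M06-2X/def2-TZVP is kept as the estimate at ωB97M-V/def2-TZVP, with 0.3 kcal/mol either way covering eight cases out of ten; the lower member stays the lower in 138 of 143 pairs that can be ranked; the 0.1 kcal/mol of a difference compares with 0.2 kcal/mol for a reaction energy on its own: at least double; agreement between the two settings is counted; the accuracy of either level is a separate matter.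

For this pair the rule is off by 0.1 kcal/mol, a miss within the 0.3 kcal/mol that covers eight pairs in ten; and the isopropyl member keeps the lower reaction energy from M06-2X/def2-TZVP to ωB97M-V/def2-TZVP.

How often such an estimate holds was counted on some computed cases of the class; for further cases it may hold less often.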